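Here is the step, `C[N-:9][N+:8]#[C:6]c1ccc(F)cc1.C1[CH:2]=[CH:5]1>>C[N:9]1[N:8]=[C:6](c2ccc(F)cc2)[C@H:2]2C[C@@H:5]12`: what does each molecule bring, and what changes between the two sides?

Begin with the groups at the reacting atoms. C6 carries a phenyl ring with fluorine in the para position, and N9 carries a methyl group. C2 and C5 each carry one hydrogen, and a ring methylene bridges them.

As drawn, from left to right, this step is a 1,3-dipolar cycloaddition of a nitrile imine to an alkene.

On the left, one molecule is an open chain: N9 bears a formal negative charge, N8 bears a formal positive charge, and a triple bond joins N8 to C6. The other molecule, cyclopropene, is a three-membered ring whose double bond is C2-C5. On the right stands one neutral bicyclic molecule: a five-membered ring of N9, N8, C6, C2 and C5 shares the edge C2-C5 with a three-membered carbon ring. C6-C2 is a new bond, N9-C5 is a new bond, and no bond breaks as drawn. C6-N8 drops to a double bond, and C2-C5 drops to a single bond. The formal charges on N9 and N8 are gone. C2 and C5 are stereocentres in the product, each drawn with a defined configuration.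

Each reaction energy is taken between the separate, relaxed molecules of the two sides; all energies are electronic energies in the gas phase; the geometries come from B3LYP-D3(BJ)/def2-SVP and stay the same at both levels.

From B3LYP-D3(BJ)/def2-SVP to B3LYP-D3(BJ)/def2-TZVP this step's reaction energy goes from -93.3 kcal/mol to -86.3 kcal/mol, a shift of +7.0 kcal/mol.

Over 323 counted steps of this class, the median shift is +6.8 kcal/mol and eight of ten fall between +5.8 kcal/mol and +9.1 kcal/mol; this step is among those counted and lies inside that span.

For a further step in this class, the estimate of the reaction energy at B3LYP-D3(BJ)/def2-TZVP is the value at B3LYP-D3(BJ)/def2-SVP plus 6.8 kcal/mol, usually to within 2.3 kcal/mol, that span's farthest reach from its median; that margin is on the change of level alone.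

Applied to this step, the rule turns -93.3 kcal/mol into -86.5 kcal/mol (plus 6.8 kcal/mol); the calculation at B3LYP-D3(BJ)/def2-TZVP has -86.3 kcal/mol, 0.2 kcal/mol away, inside the margin.

How often such an estimate holds was counted on some computed cases of the class; for further cases it may hold less often.

On the same geometries the more reliable ωB97M-V/def2-TZVP gives this step a reaction energy of -97.2 kcal/mol.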